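What does "the barrier" of this ketene step really mean, and how many numbers can it be?

Let's begin with the drawing and take it slowly: `CC[C:4](C)=[C:3]=O.COC(=O)OC[CH:5]=[O:1]>>CC[C@@:4]1(C)[C:3](=O)[O:1][C@@H:5]1COC(=O)OC`. On the ketene side, C4 carries an ethyl group and a methyl group and is doubly bonded to C3, and C3 carries the ketene oxygen. On the aldehyde side, C5 bears one hydrogen and is doubly bonded to O1. Next to C5 stands a methylene group, and its oxygen belongs to a methyl carbonate group. C4-C5 and C3-O1 are the new bonds, while C4-C3 drops to a single bond and C5-O1 drops to a single bond. The product holds a four-membered ring.

The step drawn here, read from left to right, is a [2+2] cycloaddition of a ketene with a carbonyl compound to a beta-lactone.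

From these structures one would expect the ethyl and methyl groups on C4 to make the ketene less reactive. C4 should also become a quaternary center, and that was expected to raise the barrier. The forecaster reasoned that no catalyst or solvent would stabilize a polarized transition state. For the energy of the whole step, the forecaster reasoned that two pi bonds would be traded for two sigma bonds. One of those pi bonds would be the weak carbon-carbon double bond of the ketene. The four-membered ring should give part of that gain back. The substitution on the ketene should trim it slightly. The forecaster expected a clearly negative reaction energy.

Now we need a convention for the numbers: unless something else is named, an energy here is an electronic energy at ωB97M-V/def2-TZVP on geometries from B3LYP-D3(BJ)/def2-SVP in the gas phase, and a barrier is counted from the separated molecules. On that footing, this step has a barrier in electronic energy above the separated molecules at ωB97M-V/def2-TZVP//B3LYP-D3(BJ)/def2-SVP in the gas phase that comes to 23.4 kcal/mol.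

The blind forecast of 27.0 kcal/mol for the barrier in electronic energy above the separated molecules at ωB97M-V/def2-TZVP//B3LYP-D3(BJ)/def2-SVP in the gas phase lies 3.6 kcal/mol over the calculated value.

That is one answer to your question, and the same saddle point carries a different number at each level of theory: keeping the structures of the saddle point and of the minima on both sides as B3LYP-D3(BJ)/def2-SVP gave them, the barrier in electronic energy above the separated molecules in the gas phase is 18.9 kcal/mol at B3LYP-D3(BJ)/def2-SVP, 24.0 kcal/mol at M06-2X/6-311+G(d,p), 17.4 kcal/mol at PBE0-D3(BJ)/def2-SVP, 20.0 kcal/mol at PBE0-D3(BJ)/def2-TZVP and 23.4 kcal/mol at ωB97M-V/def2-TZVP.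

Now take the level that supplied the geometries as the reference. To start, going from B3LYP-D3(BJ)/def2-SVP to PBE0-D3(BJ)/def2-SVP//B3LYP-D3(BJ)/def2-SVP, in electronic energy in the gas phase, lowers the barrier, counted from the separated molecules, by 1.5 kcal/mol. Next, going from B3LYP-D3(BJ)/def2-SVP to PBE0-D3(BJ)/def2-TZVP//B3LYP-D3(BJ)/def2-SVP, in electronic energy in the gas phase, raises the barrier, counted from the separated molecules, by 1.1 kcal/mol. And for the remaining comparison, going from B3LYP-D3(BJ)/def2-SVP to M06-2X/6-311+G(d,p)//B3LYP-D3(BJ)/def2-SVP, in electronic energy in the gas phase, raises the barrier, counted from the separated molecules, by 5.1 kcal/mol.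

Finally, let's follow the step to where it leads.

The path ends with a -32.8 kcal/mol reaction energy in electronic energy between the minima at the two ends of the path at ωB97M-V/def2-TZVP//B3LYP-D3(BJ)/def2-SVP in the gas phase.

The geometry's own level gives a -30.0 kcal/mol reaction energy in electronic energy between the minima at the two ends of the path at B3LYP-D3(BJ)/def2-SVP in the gas phase.

The step also has a -37.8 kcal/mol reaction energy in electronic energy between the separate, relaxed molecules of the two sides at ωB97M-V/def2-TZVP//B3LYP-D3(BJ)/def2-SVP in the gas phase.

The blind forecast of -24.0 kcal/mol for the reaction energy in electronic energy between the separate, relaxed molecules of the two sides at ωB97M-V/def2-TZVP//B3LYP-D3(BJ)/def2-SVP in the gas phase lies 13.8 kcal/mol over the calculated value.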